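`C1C[C:5]1([CH:7]=[O:6])[CH:10]=[O:2]>>[O+:6]#[C-:7].C1C[C:5]1=[CH:10][OH:2]` is the first reaction, and `[H]/N=[CH:8]\[N:14](C)[C:3](=O)[NH:12]O>>C[N:14]=[C:3]=O.[H]/N=[CH:8]\[NH:12]O` is the second reaction.

How near to each other do the barriers lie for the expulsion of carbon monoxide from a cyclopropane dialdehyde and for the expulsion of methyl isocyanate from a substituted hydroxyurea, counted in electronic energy at one end of the series and in free energy at the other?

The starting molecule of the first reaction, `C1C[C:5]1([CH:7]=[O:6])[CH:10]=[O:2]`, is a ring of three carbon atoms. One ring carbon, C5, carries no hydrogen and holds two aldehyde groups. The other two ring carbons are methylene groups; they bear no label and keep all their bonds. The two aldehyde groups look alike in the reactant, yet the labels give them different parts to play. One consists of C7, its hydrogen H7 and its oxygen O6. The other consists of C10, a hydrogen of its own and the oxygen O2.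

What changes in the dialdehyde can be read atom by atom. H7 leaves its carbon and ends on the oxygen of the neighbouring aldehyde group: C7-H7 breaks and O2-H7 forms. The same carbon is cut from the ring carbon: C5-C7 breaks. C7 and O6 depart as a pair, drawn in the product `[O+:6]#[C-:7]` with a triple bond and with formal charges, positive on the oxygen and negative on the carbon. In what remains, O2-C10 drops to a single bond and C10-C5 rises to a double bond.

The second product of the dialdehyde, `C1C[C:5]1=[CH:10][OH:2]`, is an enol. Its carbon-carbon double bond joins the ring carbon C5 to C10 outside the ring, and C10 bears the new hydroxyl group made of O2 and the former H7. Present at the end and absent at the start are this hydroxyl group, the double bond at the ring, and a free molecule of carbon monoxide. Both aldehyde groups are gone. The ring of three carbons is still there.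

At the transition state of the dialdehyde, five of the six named atoms form a ring, and a bond that changes lies outside it.

The starting molecule of the second reaction, `[H]/N=[CH:8]\[N:14](C)[C:3](=O)[NH:12]O`, is an open chain. Its middle is the carbonyl carbon of a urea, C3, with a nitrogen on either side. N12 carries a hydrogen and a hydroxyl group. N14 carries a methyl group and the carbon C8. C8 bears one hydrogen and is doubly bonded to an unlabelled imine nitrogen, which has a hydrogen of its own.

In the hydroxyurea the carbon C8 moves from one urea nitrogen to the other: N14-C8 breaks and N12-C8 forms. N12 in turn lets go of the carbonyl carbon: N12-C3 breaks. On the other side of the carbonyl group, N14-C3 rises to a double bond. N14 with its methyl group, C3 and the carbonyl oxygen leave as methyl isocyanate, `C[N:14]=[C:3]=O`, in which two double bonds meet at C3.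

The remainder, `[H]/N=[CH:8]\[NH:12]O`, is an amidine: C8 keeps its double bond to the imine nitrogen and now holds N12, which still carries its hydrogen and its hydroxyl group. Every hydrogen of the hydroxyurea ends on the atom that bore it at the start. At the transition state the reacting atoms C8, N14, C3 and N12 form a ring of four atoms.

Some features are shared. Each reactant is a single molecule, and each falls into two. In each, one bond forms and two break. In each, a group wanders from one atom to another within the molecule while a small fragment built around a carbonyl carbon is set free.

Other features are not shared. The dialdehyde is made of carbon, hydrogen and oxygen and contains a ring; the hydroxyurea is a chain with three nitrogens. The wandering group is a bare hydrogen in one case and a carbon atom with its substituents in the other. The fragment set free has two atoms in one case and carries a methyl group in the other.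

Read off the drawings, in the first reaction a hydrogen is among the atoms whose bonds form or break, in the second reaction none is; both start from one molecule and end as more than one.

All barriers here stand at ωB97M-V/def2-TZVP on geometries from B3LYP-D3(BJ)/def2-SVP in the gas phase; each barrier is counted from the minimum at the reactant end of the path. Temperature 298.15 K; zero-point and thermal terms from a frequency calculation at B3LYP-D3(BJ)/def2-SVP.

The barrier of the first reaction, kind by kind, in kcal/mol: 55.7 (electronic energy), 51.9 (with zero-point energy), 51.9 (enthalpy), 52.0 (free energy, harmonic, 1 atm), 52.0 (free energy, low modes after Grimme, 1 M).

For the second reaction, in kcal/mol: 55.1 in electronic energy, 53.0 with zero-point energy, 52.9 as an enthalpy, 52.3 as a free energy (harmonic, 1 atm), 52.8 as a free energy (low modes after Grimme, 1 M).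

A move of the standard state from 1 atm to 1 M changes neither free-energy barrier: one species goes in and one saddle point comes out in each reaction. Apart from the standard state, the last step moves the first reaction's barrier by 0.0 and the second's by +0.5 kcal/mol: the low modes' treatment after Grimme.

For the carbon monoxide expulsion and the isocyanate expulsion, the two barriers lie within 1.0 kcal/mol of each other at both ends of the series, in electronic energy and in free energy (low modes after Grimme, 1 M).

The hydrogen of the dialdehyde travels from C7 to O2: among the 345 reactions from one molecule, where a hydrogen goes from carbon to oxygen, the zero-point step has a median of -4.1 and its first and last tenth at -5.2 and -2.9 kcal/mol: the first reaction's, -3.8 kcal/mol, lies between these two tenths. In the hydroxyurea C8 changes nitrogens inside a ring of four atoms: -2.1 kcal/mol is the second reaction's zero-point step; the 2,894 reactions from one molecule with no hydrogen among the atoms whose bonds form or break, whose changing bonds close a ring of four, have a median of -1.9, with the first tenth at -3.3 and the last at -0.8 kcal/mol: it lies between the two tenths.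

Dialdehyde and hydroxyurea side by side: adding zero-point energy moves the first reaction's barrier by -3.8 and the second reaction's by -2.1 kcal/mol: the first reaction's step is the lower by 1.7 kcal/mol. Six bonds to hydrogen are drawn in the dialdehyde and seven in the hydroxyurea, and above 2,500 cm-1 the first reaction has six modes in the reactant and five at the saddle point, the second seven and seven; in both the first count equals the number of bonds to hydrogen atoms; C7-H7, the one bond to hydrogen that breaks in the first reaction, stands beside one such mode that is missing at its saddle point; the second reaction has no bond to hydrogen that breaks and keeps every such mode. With C7-H7 the bond that breaks in the dialdehyde, the first reaction's zero-point step has -4.2 from the modes above 2,500 cm-1 and +0.4 kcal/mol from all other modes together, the second's -0.4 and -1.7 kcal/mol: the part of the modes above 2,500 cm-1 is the lower in the first reaction, by 3.8 kcal/mol. One partner of our pair shifts a hydrogen and the other a carbon group; in this pair, as in 78 of 100 of its kind, the lower zero-point step is that of the reaction with a hydrogen among the atoms whose bonds form or break. In the first reaction the bond to hydrogen that is being broken has lost its stiff stretch at the saddle point: that motion has become the way over the barrier; half a quantum of a stretch near 3,000 cm-1, some 4 kcal/mol, is no longer there to be paid.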